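How high is the barrier of this reaction, `CC(=O)[N-:1]/[N+:2](C)=[N:3]/C.C[C:4]#[C:8]C>>CC(=O)[N:1]1[N:2](C)[N:3](C)[C:4](C)=[C:8]1C`, and what has to happen to its bonds on the way?

Two bonds have to be made: N3-C4 and N1-C8. N3-N2 drops to a single bond, and C4-C8 goes from the triple bond of the alkyne to the double bond of the product. Nothing is cut outright, since every pair of atoms bonded on the left stays bonded on the right.

Start with the nitrogen chain. N1 carries the acetyl group and, as drawn, a formal minus charge. N2, the middle nitrogen, carries a methyl group and a formal plus charge, with a single bond to N1 and a double bond to N3. N3 carries a methyl group of its own.

The alkyne has C4 and C8 as its triple-bonded carbons, each with one methyl group, so it looks alike from either end. The chain does not, as one end bears the acetyl group and the other a methyl group.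

Now count electron pairs. N1-C8 takes its pair from the lone pair on N1, and N3-C4 takes its pair from one pi pair of C4-C8. The pi pair of N3-N2 settles on N2 as a lone pair, where the drawn plus charge stood.

Read the product the same way. Its ring has five members: N1 is joined to N2, N2 to N3, N3 to C4, C4 to C8, and C8 back to N1. Each ring atom keeps its group, and no formal charge remains as drawn. At the saddle point the reacting atoms form a ring of five atoms.

No structure was relaxed in a solvent: each number there rests on single points at the gas-phase geometries and is set against the gas phase; energies are electronic, at B3LYP-D3(BJ)/def2-SVP, the barrier counted from the complex of the two partners; 0.5 kcal/mol or less counts as about the same.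

For this step the calculation finds a barrier of 15.7 kcal/mol in the gas phase.

In acetonitrile the conductor-like model raises the barrier by 2.0 kcal/mol and SMD raises it by 2.4 kcal/mol.

In toluene the conductor-like model raises the barrier by 1.1 kcal/mol and SMD raises it by 1.0 kcal/mol.

In the conductor-like model the barrier comes out 0.9 kcal/mol higher in acetonitrile than in toluene.

The charges are IAO charges.

The labelled atoms are the nitrogens N1, N2 and N3 and the carbons C4 and C8 of the alkyne, and at them N3-C4 and N1-C8 form, N3-N2 drops to a single bond, and C4-C8 goes from a triple to a double bond.

At the transition state the labelled atoms bear 0.29 e less charge, signs aside, than at the reactant end of the path.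

Take 100 steps computed alike whose labelled atoms bear over 0.10 e less charge, signs aside, at the transition state: acetonitrile in the conductor-like model lowers the barrier in 31 of them, leaves it about the same in 38 and raises it in 31; this step is among the 31 with the higher barrier; in SMD acetonitrile raises this step's barrier.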